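Let us look at what is on the board before we say anything about energies. The diene is `CCS/[CH:8]=[CH:4]/[CH:7]=[CH2:1]`. The ethylthio group sits on C8, at one end of the four-carbon chain C8, C4, C7, C1, and C1 at the other end is a bare methylene end. The aldehyde is `CC(=O)OC[CH:3]=[O:2]`. Its carbon C3 carries the acetoxymethyl group and one hydrogen, and it is double-bonded to O2.

Now the fork. The two ends of the chain can meet the two atoms of the carbonyl group in two ways. The ortho pairing is drawn as `CCS/[CH:8]=[CH:4]/[CH:7]=[CH2:1].CC(=O)OC[CH:3]=[O:2]>>CCS[C@@H:8]1[CH:4]=[CH:7][CH2:1][O:2][C@@H:3]1COC(C)=O`: C8-C3 forms and C1-O2 forms. The meta pairing is drawn as `CCS/[CH:8]=[CH:4]/[CH:7]=[CH2:1].CC(=O)OC[CH:3]=[O:2]>>CCS[C@H:8]1[CH:4]=[CH:7][CH2:1][C@@H:3](COC(C)=O)[O:2]1`: C1-C3 forms and C8-O2 forms. Two bonds form on each path, and the reacting atoms close a ring of six atoms at the transition state. On the ortho paths, the carbon holding sulfur ends up next to the carbon holding the acetoxymethyl group. On the meta paths, sulfur and O2 end up on the one carbon, C8. On the ortho paths, C3-O2 drops to a single bond, C8-C4 drops to a single bond, C7-C1 drops to a single bond and C4-C7 rises to a double bond.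

Each pairing then comes under two names. The endo ortho path leads to `CCS[C@@H]1C=CCO[C@@H]1COC(C)=O` and the exo ortho path to `CCS[C@H]1C=CCO[C@@H]1COC(C)=O`. The endo meta path leads to `CCS[C@H]1C=CC[C@@H](COC(C)=O)O1` and the exo meta path to `CCS[C@H]1C=CC[C@H](COC(C)=O)O1`.

From the structures alone, what would one expect? The forecaster thought that the sulfur on C8 would push electron density toward C1. It reasoned that C1 would be the most nucleophilic carbon and that C3 would be the electrophilic end of the aldehyde. The forecaster judged that the meta pairing would suit this polarization and that sulfur and oxygen on one carbon would help it further. The forecaster expected that both ortho paths would fight the polarization and lie above both meta paths. Within each pairing, endo was expected to bring the side chain close to the ethylthio group. The forecaster reasoned that exo would have the lower barrier in each pair. It expected that the endo ortho path would have the highest barrier of the four and that the exo meta path would have the lowest.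

Unless something else is named, an energy here is an electronic energy at ωB97M-V/def2-TZVP on geometries from B3LYP-D3(BJ)/def2-SVP in the gas phase and a barrier is counted from the separated molecules.

Now the order of the four paths. The blind forecast that the barriers would rise in the order the exo meta path, the endo meta path, the exo ortho path and the endo ortho path does not hold: in rising order of the barrier in electronic energy above the separated molecules at ωB97M-V/def2-TZVP//B3LYP-D3(BJ)/def2-SVP in the gas phase: the endo meta path, 17.8 kcal/mol, and the exo meta path, 18.6 kcal/mol, about the same; the endo ortho path, 24.3 kcal/mol; the exo ortho path, 28.1 kcal/mol.

Let us stay with the two meta paths for a moment. The barrier in electronic energy above the separated molecules at ωB97M-V/def2-TZVP//B3LYP-D3(BJ)/def2-SVP in the gas phase of the endo meta path and that of the exo meta path lie 0.8 kcal/mol apart, which counts as about the same. The endo meta path and the exo meta path lie too close to name a winner. Across the fork, with the endo ortho path on the board, the barrier in electronic energy above the separated molecules at ωB97M-V/def2-TZVP//B3LYP-D3(BJ)/def2-SVP in the gas phase of the endo meta path lies 6.5 kcal/mol below that of the endo ortho path. With the exo ortho path in its place, the barrier in electronic energy above the separated molecules at ωB97M-V/def2-TZVP//B3LYP-D3(BJ)/def2-SVP in the gas phase of the endo meta path lies 10.3 kcal/mol below that of the exo ortho path.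

We turn to the transition states, and the bookkeeping comes in here. The charges are IAO charges and the bond orders are of Wiberg's kind, in the IAO basis, at B3LYP-D3(BJ)/def2-SVP.

We begin on the endo ortho path, with its two new bonds in view: C8-C3 has made 47% of its change in bond order at the transition state of the endo ortho path, and C1-O2 has made 43% of its change in bond order. The transition state of the endo ortho path is central. Its exo partner has the same two new bonds: C8-C3 has made 43% of its change in bond order at the transition state of the exo ortho path, and C1-O2 has made 42% of its change in bond order. At the transition state of the exo ortho path, C8-C3 and C1-O2 are about equally far along, and the transition state of the exo ortho path is central.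

The meta paths pair the atoms the other way, so the labels on the board change. C1-C3 has made 55% of its change in bond order at the transition state of the endo meta path, and C8-O2 has made 20% of its change in bond order. C1-C3 is further along than C8-O2 at the transition state of the endo meta path, and the transition state of the endo meta path is early. Its exo partner comes next: C1-C3 has made 57% of its change in bond order at the transition state of the exo meta path, and C8-O2 has made 22% of its change in bond order. At the transition state of the exo meta path, C8-O2 is less advanced than C1-C3, and the transition state of the exo meta path is early.

Next we mark O2, the atom that ends up in the ring on each path. In rising order of the charge on O2 at the transition state: the endo meta path, -0.54 e, and the exo meta path, -0.52 e, about the same; the endo ortho path, -0.43 e, and the exo ortho path, -0.42 e, about the same.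

Does the charge on O2 go along with the barrier?

Among the four paths, in every pair that differs in both, the lower barrier in electronic energy above the separated molecules at ωB97M-V/def2-TZVP//B3LYP-D3(BJ)/def2-SVP in the gas phase goes with the more negative charge on O2 at the transition state; in one further pair the barrier differs though that charge does not.

Now the reaction energies. In rising order of the reaction energy in electronic energy between the separate, relaxed molecules of the two sides at ωB97M-V/def2-TZVP//B3LYP-D3(BJ)/def2-SVP in the gas phase: the exo meta path, -30.9 kcal/mol; the endo meta path, -28.2 kcal/mol, and the endo ortho path, -27.6 kcal/mol, about the same; the exo ortho path, -26.0 kcal/mol.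

Does the reaction energy go along with the barrier here?

Among the four paths, in every pair that differs in both, the lower barrier in electronic energy above the separated molecules at ωB97M-V/def2-TZVP//B3LYP-D3(BJ)/def2-SVP in the gas phase goes with the lower reaction energy between the separate, relaxed molecules of the two sides; in one further pair the barrier differs though the reaction energy does not.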